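Stand with me at the reactant end of the path, where every bond is still as drawn. The molecule is `C/[CH:3]=[CH:8]/C=[C:6](/O)[O:2]N`. Follow the chain with your finger. A methyl group sits on C3, and C3 is double-bonded to C8. Then comes an unlabelled carbon, which is double-bonded to C6. On C6 you find a hydroxyl group and the oxygen O2, and O2 carries an amino group.

Now look at where we are going: `C[CH:3]([O:2]N)[CH:8]1C=[C:6]1O`. What is different? O2, with its amino group still attached, is now bonded to C3. C8 is now bonded to C6, so a three-membered ring has closed, made of C8, the unlabelled carbon and C6, with a double bond inside it and the hydroxyl group still on C6.

Let us write down the ledger. C6-C8 forms. C3-O2 forms. C6-O2 breaks. C8-C3 drops to a single bond. Which atoms are involved? C3, C8, C6 and O2, and at the transition state these reacting atoms form a ring of four atoms.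

That leaves you with questions which the drawings cannot answer. Does O2 let go of C6 and take hold of C3 in one motion, or one after the other? Where on the path does the transition state lie? And how high is the barrier?

Two conventions before we walk. For the energies, what follows is electronic energy at B3LYP-D3(BJ)/def2-SVP in the gas phase wherever nothing else is named, with each barrier counted from the minimum at the reactant end of the path. For the bonding, the charges are IAO charges and the bond orders are of Wiberg's kind, in the IAO basis.

Take a position on the way up and look at the three distances around O2 and C6. In the calculation, at 25% of the stretch of the path in which the bonds change the electronic energy at B3LYP-D3(BJ)/def2-SVP in the gas phase is 73.3 kcal/mol above the minimum at the reactant end of the path, with C6-C8 at 2.14 Å (bond order 0.10), C3-O2 at 2.16 Å (0.11), C6-O2 at 1.86 Å (0.63).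

You asked about the oxygen's two bonds. As for their sequence, along the path C6-O2 changes before C3-O2.

And the top of the path? On this scale the transition state comes at 56% of the stretch of the path in which the bonds change.

How high is it there? The computed profile has a 95.2 kcal/mol barrier in electronic energy above the minimum at the reactant end of the path at B3LYP-D3(BJ)/def2-SVP in the gas phase. A single-point energy on the same geometries yields a 96.4 kcal/mol barrier in electronic energy above the minimum at the reactant end of the path at ωB97M-V/def2-TZVP//B3LYP-D3(BJ)/def2-SVP in the gas phase.

Now walk on past the top toward the product end. What is there to look at? Check the small ring's new carbon-carbon bond, check O2 at its new carbon, and check the distance from O2 to the carbon where it used to sit. Close to the end of the stretch, at 99% of the stretch of the path in which the bonds change the electronic energy at B3LYP-D3(BJ)/def2-SVP in the gas phase is 66.2 kcal/mol above the minimum at the reactant end of the path, with C6-C8 at 1.52 Å (bond order 0.92), C3-O2 at 1.55 Å (0.83), C6-O2 at 2.29 Å (0.04).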